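Begin with the frontier orbital energies of the two molecules in today's step, and keep the drawing in front of you: `O=[C:3]=[C:9](F)F.COc1ccccc1C[C:5]#[CH:8]>>COc1ccccc1C[C:5]1=[CH:8][C:3](=O)[C:9]1(F)F`. Partner A is `O=[C:3]=[C:9](F)F`, which bears C3 and C9, and partner B is `[CH:8]#[C:5]Cc1ccccc1OC`, which bears C5 and C8. What does each molecule bring to the encounter? For partner A you have the HOMO of partner A at -6.6 eV at B3LYP-D3(BJ)/def2-SVP and the LUMO of partner A at -2.8 eV at B3LYP-D3(BJ)/def2-SVP. For partner B you have the HOMO of partner B at -6.1 eV at B3LYP-D3(BJ)/def2-SVP and the LUMO of partner B at -0.3 eV at B3LYP-D3(BJ)/def2-SVP. Which pairing of a filled orbital with an empty one has the narrower gap? The gap from the HOMO of partner B to the LUMO of partner A at B3LYP-D3(BJ)/def2-SVP, 3.4 eV, is smaller than the gap from the HOMO of partner A to the LUMO of partner B at B3LYP-D3(BJ)/def2-SVP, 6.3 eV.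

Now turn to the drawn structures. The step drawn here, read from left to right, is a [2+2] cycloaddition of a ketene with an alkyne to a cyclobutenone. Which atoms have to meet? Two bonds form: C9 joins C5, and C3 joins C8. The product carries a ring of four carbon atoms. What happens to the bonds already there? C9-C3 drops to a single bond, and the triple bond C8-C5 ends as the double bond of the ring. Now look at what each reacting atom carries. C3 bears the oxygen and C9 bears the two fluorines. C8 bears a hydrogen, and C5 bears the methylene link to the methoxy-substituted benzene ring. Do the two new bonds grow in step, or does one run ahead? And which partner gives up electrons?

Go to the saddle point, which has a single imaginary frequency of 345i cm-1. There you find lengths of 2.83 Å for C9-C5 and 1.94 Å for C3-C8 at the transition state. The bond orders are of Wiberg's kind, in the IAO basis and the charges are IAO charges, at B3LYP-D3(BJ)/def2-SVP. How far has each new bond come? The optimised structure has C9-C5 with a bond order of 0.07 at the transition state and C3-C8 with a bond order of 0.37. C3-C8 has made 35% of its change in bond order, and C9-C5 has made 7% of its change in bond order. What about the sequence? Along the path C3-C8 changes before C9-C5. Is there an intermediate on the way? The path runs in two stages through a single transition state, with no minimum between them. Where does this saddle point lie between reactant and product? This is an early transition state.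

What about the electrons? On partner B, compare C5 with a charge of -0.01 e at the reactant end of the path with C5 with a charge of 0.10 e at the transition state. On partner A, compare C3 with a charge of 0.34 e at the reactant end of the path with C3 with a charge of 0.26 e at the transition state.

Now you need energies. What follows is electronic energy at ωB97M-V/def2-TZVP on geometries from B3LYP-D3(BJ)/def2-SVP in the gas phase, with each barrier counted from the complex of the two partners, wherever nothing else is named. What does it cost to bend each partner into its shape at the saddle point? For that bending, the electronic distortion energy of partner B at B3LYP-D3(BJ)/def2-SVP in the gas phase, 3.4 kcal/mol, is smaller than that of partner A, 14.6 kcal/mol. Opposite this cost stands an electronic interaction energy of -20.5 kcal/mol between the two distorted partners at the transition state at B3LYP-D3(BJ)/def2-SVP in the gas phase. How high is the climb, then? The calculation gives a barrier that comes to 10.2 kcal/mol above the complex of the two partners, in electronic energy at ωB97M-V/def2-TZVP//B3LYP-D3(BJ)/def2-SVP in the gas phase. And where does the step end? It ends with a reaction energy that comes to -68.7 kcal/mol between the minima at the two ends of the path, in electronic energy at ωB97M-V/def2-TZVP//B3LYP-D3(BJ)/def2-SVP in the gas phase.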